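`[CH:8]#[N+:1][NH-:4].COC(=O)CN1C(=O)[CH:3]=[CH:5]C1=O`

What sits on the reacting atoms? In the nitrile imine `[CH:8]#[N+:1][NH-:4]`, common to all four members, C8 carries one hydrogen and N4 carries one hydrogen, with N1 between them and nothing else attached. In the other reactant, C3 and C5 each carry one hydrogen and one carbonyl carbon. Both alkene carbons belong to the imide ring. That drawn ring has five atoms: two alkene carbons, two carbonyl carbons and one nitrogen.

What has to happen to these atoms can be read from the drawn reaction, here for the (methoxycarbonyl)methyl member: `[CH:8]#[N+:1][NH-:4].COC(=O)CN1C(=O)[CH:3]=[CH:5]C1=O>>COC(=O)CN1C(=O)[C@@H:3]2[CH:8]=[N:1][NH:4][C@@H:5]2C1=O`. C8-C3 and N4-C5 form, and the reacting atoms make a ring of five atoms at the transition state. C3-C5 drops to a single bond. C8-N1 is drawn as a triple bond in the nitrile imine and as a double bond in the product. All four members share this bond list.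

What, then, differs? Only the group on the imide nitrogen: `COC(=O)CN1C(=O)[CH:3]=[CH:5]C1=O` carries (methoxycarbonyl)methyl, `O=C1[CH:3]=[CH:5]C(=O)N1C1CC1` carries cyclopropyl, `C=CCN1C(=O)[CH:3]=[CH:5]C1=O` carries allyl and `CC(C)N1C(=O)[CH:3]=[CH:5]C1=O` carries isopropyl. That nitrogen is bonded to both carbonyl carbons, and it stands two bonds from C3 and two bonds from C5. The group's attached carbon stands three bonds from each of them, and no group touches a reacting atom directly.

Two kinds of attachment appear as drawn. In the (methoxycarbonyl)methyl and allyl members a methylene carbon sits on the nitrogen, and it goes on to an ester carbonyl carbon in the one and to an alkene carbon in the other. In the cyclopropyl and isopropyl members the attached carbon bears one hydrogen and two further carbons, tied into a three-membered ring in cyclopropyl and left as two methyl groups in isopropyl.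

Can drawings alone rank four such groups? A forecaster who saw only the structures tried it. The forecaster reasoned that the group would act through electronics alone and would tune how electron-poor the C3-C5 alkene was. The forecaster assumed that the nitrile imine was an electron-rich dipole and that a poorer alkene would give a lower barrier. The forecaster expected that the ester one carbon from the imide nitrogen would withdraw density and give the lowest barrier. Allyl was thought to be close to neutral and to come second. The forecaster judged that cyclopropyl would donate weakly and land third. The forecaster argued that isopropyl would release the most density and would give the highest barrier.

A ranking of that kind can be tested only with energies counted on one footing. Unless something else is named, an energy here is an electronic energy at ωB97M-V/def2-TZVP on geometries from B3LYP-D3(BJ)/def2-SVP in the gas phase, and a barrier is counted from the separated molecules.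

How do the four barriers stand? The blind forecast that the barriers would rise in the order the (methoxycarbonyl)methyl member, the allyl member, the cyclopropyl member and the isopropyl member holds as far as the calculation tells them apart: in rising order of the barrier in electronic energy above the separated molecules at ωB97M-V/def2-TZVP//B3LYP-D3(BJ)/def2-SVP in the gas phase: the (methoxycarbonyl)methyl member, -3.3 kcal/mol; the allyl member, -0.3 kcal/mol, and the cyclopropyl member, -0.1 kcal/mol, and the isopropyl member, 0.0 kcal/mol, about the same.

How wide is the field from one member to another? The calculation puts it at a range of 3.3 kcal/mol between the lowest and the highest value of the barrier in electronic energy above the separated molecules at ωB97M-V/def2-TZVP//B3LYP-D3(BJ)/def2-SVP in the gas phase in the series. Does a second way of getting the energies also give a spread? The energies of the geometry step come to a range of 4.6 kcal/mol between the lowest and the highest value of the barrier in electronic energy above the separated molecules at B3LYP-D3(BJ)/def2-SVP in the gas phase in the series.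

What else changes from member to member? The reaction energy is the plainest thing to check. In rising order of the reaction energy in electronic energy between the separate, relaxed molecules of the two sides at ωB97M-V/def2-TZVP//B3LYP-D3(BJ)/def2-SVP in the gas phase: the cyclopropyl member, -70.9 kcal/mol, and the isopropyl member, -70.9 kcal/mol, and the (methoxycarbonyl)methyl member, -70.8 kcal/mol, and the allyl member, -70.6 kcal/mol, about the same.

The next thing to check is geometry. How long are the two forming bonds at the saddle point, member by member? In rising order of the length of C8-C3 at the transition state: the (methoxycarbonyl)methyl member, 2.24 Å; the allyl member, 2.32 Å, and the cyclopropyl member, 2.33 Å, and the isopropyl member, 2.33 Å, about the same. The other forming bond needs its own look. In rising order of the length of N4-C5 at the transition state: the allyl member, 2.38 Å, and the cyclopropyl member, 2.38 Å, and the isopropyl member, 2.38 Å, about the same; the (methoxycarbonyl)methyl member, 2.43 Å.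

Distances say where the atoms stand, and they leave open how far the bonds have changed as bonds. Answering that takes a bond order, and bond orders are Wiberg bond orders in the IAO basis, at B3LYP-D3(BJ)/def2-SVP. The two forming bonds have made 24% of their change in bond order on average at the transition state of the (methoxycarbonyl)methyl member. The same count comes next for two members: the two forming bonds have made 23% of their change in bond order on average at the transition state of the cyclopropyl member, and the two forming bonds have made 23% of their change in bond order on average at the transition state of the allyl member. The isopropyl member completes the set: the two forming bonds have made 23% of their change in bond order on average at the transition state of the isopropyl member.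

Where does that leave the saddle point on the path from reactants to product? The transition state is early in all four members.

One question remains: how evenly do the two forming bonds change? In rising order of the synchronicity at the transition state: the (methoxycarbonyl)methyl member, 0.86; the allyl member, 0.93, and the cyclopropyl member, 0.93, and the isopropyl member, 0.94, about the same. For the cyclopropyl, allyl and isopropyl members the pairing of the two bonds can also be stated directly. C8-C3 and N4-C5 are about equally far along at the transition state of the cyclopropyl member. At the transition state of the allyl member, C8-C3 and N4-C5 are about equally far along. C8-C3 and N4-C5 are about equally far along at the transition state of the isopropyl member.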